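`CO[B:9](OC)[C@H:2]1[CH:1]=[CH:6][CH:5]=[C:7]1C(F)F>>CO[B:9](OC)[C:7]1(C(F)F)[CH:2]=[CH:1][CH:6]=[CH:5]1`

`CO[B:9](OC)[C@H:2]1[CH:1]=[CH:6][CH:5]=[C:7]1c1ccncc1>>CO[B:9](OC)[C:7]1(c2ccncc2)[CH:2]=[CH:1][CH:6]=[CH:5]1`

The two reactions shown share their class: either one, taken from left to right as drawn, is a [1,5]-sigmatropic shift of a boryl group around a cyclopentadiene ring.

Both the difluoromethyl member and the 4-pyridyl member are built on the same five-membered carbon ring and the same boron atom with two methoxy groups. On the left-hand side of each reaction, B9 is bonded to C2, a ring carbon that also holds a hydrogen, and C7 is a ring carbon in a double bond. On the right-hand side, B9 is bonded to C7. The right-hand side therefore has one new bond, B9-C7, and B9-C2 is gone. The ring's double bonds stand in new places as well: C2-C1 rises to a double bond and C5-C6 rises to a double bond, while C7-C5 drops to a single bond and C6-C1 drops to a single bond. These changes are the same in both reactions.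

The one group that is changed is the substituent on C7. In the difluoromethyl member it is a difluoromethyl group; in the 4-pyridyl member it is a 4-pyridyl ring, joined through the carbon across from its nitrogen. On the left-hand side this group stands on C7, one of the atoms whose bonds change, and next to C2, the atom that holds the boron. On the right-hand side it shares C7 with B9, so that C7 carries four bonds and no hydrogen, and C2 is a neighbouring ring atom with no boron on it.

Lower means further towards the negative; at 1.0 kcal/mol or less apart, two reaction energies are too close to call; the structures of reactants and products were optimised once, at B3LYP-D3(BJ)/def2-SVP, and their harmonic frequencies come from that level too; right-hand side less left-hand side, taken between the reactant and the product, each at its lowest located minimum: that is either member's reaction energy; only the kind of energy changes; level and medium stay B3LYP-D3(BJ)/def2-SVP and the gas phase; in the zero-point-corrected energy each molecule's electronic energy is raised by the zero-point energy of its harmonic vibrations.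

In electronic energy the difluoromethyl member shows a reaction energy of 4.3 kcal/mol, the 4-pyridyl member one of 11.2 kcal/mol; the two differ by 6.9 kcal/mol, with the difluoromethyl member the lower.

The reaction energies in the zero-point-corrected energy are 4.4 kcal/mol (the difluoromethyl member) and 10.8 kcal/mol (the 4-pyridyl member), so that the difluoromethyl member lies 6.4 kcal/mol lower.

The difference, the 4-pyridyl member's reaction energy less the difluoromethyl member's, is itself a reaction energy: that of a formal exchange, the 4-pyridyl member's reaction run forwards and the difluoromethyl member's run backwards.

From electronic energy to the zero-point-corrected energy, +0.1 kcal/mol is the shift of the difluoromethyl member's reaction energy and -0.4 kcal/mol that of the 4-pyridyl member's; with its sign, the difference is +6.9 kcal/mol before and +6.4 kcal/mol after the change, 0.5 kcal/mol apart.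

The count for this class covers 65 pairs built from 50 reactions: a pair's difference changes by a median of 0.1 kcal/mol, against 0.1 kcal/mol for a reaction energy alone, both as sizes; in eight pairs out of ten the change is 0.3 kcal/mol or less; of 47 pairs with a lower member in electronic energy, that member is still the lower in the zero-point-corrected energy in 47, the other one in none, and the call is too close in none; this pair was itself counted.

If a further pair from the class is to be judged, take the difference as it stands in electronic energy and use that value in the zero-point-corrected energy: eight pairs out of ten stay within 0.3 kcal/mol; the lower member stays the lower in 47 of 47 pairs that can be ranked; for a single reaction energy the median shift, 0.1 kcal/mol, is not above the 0.1 kcal/mol by which a difference changes; the 0.3 kcal/mol reflects how the differences scatter, not how accurate the harmonic treatment is.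

For this pair the rule is off by 0.5 kcal/mol, a miss outside the 0.3 kcal/mol that covers eight pairs in ten; the difluoromethyl member stays the lower member, in electronic energy and in the zero-point-corrected energy.

How often such an estimate holds was counted on some computed cases of the class; for further cases it may hold less often.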